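Let us start with what is on the board. The diene is `C/[CH:4]=[CH:5]/[CH:7]=[CH:3]/C#N`: a cyano group sits on the terminus C3, a methyl group on the other terminus C4, and C5 and C7 lie between them. The partner is an aldehyde, `C[CH:8]=[O:1]` in the methyl member and `FC(F)(F)[CH:8]=[O:1]` in the trifluoromethyl member. The new bonds are C4-C8 and C3-O1, and the reacting atoms form a ring of six atoms at the transition state, exo in both members. In full, the methyl member reads `C/[CH:4]=[CH:5]/[CH:7]=[CH:3]/C#N.C[CH:8]=[O:1]>>C[C@@H:4]1[CH:5]=[CH:7][C@H:3](C#N)[O:1][C@H:8]1C`.

What we change is the group on C8. That atom is itself one of the reacting atoms, the carbonyl carbon that bonds to C4, and everything on the diene stays as it is.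

What would one say from the structures alone? The forecaster reasoned that the question is how strongly C8 would accept electrons from C4. It thought that a methyl group on C8 would donate somewhat and raise the empty orbital of the carbonyl group. The forecaster argued that a trifluoromethyl group would pull electron density through the bond framework and bring that orbital down. It expected the C4-C8 bond to be easier to start with the trifluoromethyl aldehyde, and it expected the trifluoromethyl member to have the clearly lower barrier.

Before we write any energy on the board, a convention: what follows is electronic energy at ωB97M-V/def2-TZVP on geometries from B3LYP-D3(BJ)/def2-SVP in the gas phase wherever nothing else is named, with each barrier counted from the separated molecules. On which member comes out below, the blind forecast that the trifluoromethyl member would have the lower barrier holds: the barrier in electronic energy above the separated molecules at ωB97M-V/def2-TZVP//B3LYP-D3(BJ)/def2-SVP in the gas phase for the trifluoromethyl member, 24.6 kcal/mol, is lower than that for the methyl member, 32.3 kcal/mol. From one member to the other, the barrier in electronic energy above the separated molecules at ωB97M-V/def2-TZVP//B3LYP-D3(BJ)/def2-SVP in the gas phase of the trifluoromethyl member lies 7.7 kcal/mol below that of the methyl member. As to the size of that gap, the blind forecast of 4.0 kcal/mol for the gap by which the trifluoromethyl member would lie below the other, both barriers taken in electronic energy above the separated molecules at ωB97M-V/def2-TZVP//B3LYP-D3(BJ)/def2-SVP in the gas phase, came out 3.7 kcal/mol too small.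

Now we look at the two transition states. One more convention: charges are IAO charges and bond orders are Wiberg bond orders in the IAO basis, at B3LYP-D3(BJ)/def2-SVP. In the calculation, the transition state is central in both members. Going through the reacting atoms and the two forming bonds, we find that the two members are about the same in the mean share of their change in bond order that the two forming bonds have made, the charge on C4, the charge on C3, the charge on O1 and the synchronicity, all at the transition state.

The group we changed sits on C8. The atom to ask about next is C8 itself, and there the charge on C8 at the transition state of the trifluoromethyl member, 0.08 e, is more negative than that at the transition state of the methyl member, 0.15 e.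

Where does each step end? For the products, the reaction energy in electronic energy between the separate, relaxed molecules of the two sides at ωB97M-V/def2-TZVP//B3LYP-D3(BJ)/def2-SVP in the gas phase for the methyl member, -20.8 kcal/mol, is higher than that for the trifluoromethyl member, -27.5 kcal/mol.

We close with the barriers at the level of the geometries, where the barrier in electronic energy above the separated molecules at B3LYP-D3(BJ)/def2-SVP in the gas phase for the methyl member, 27.6 kcal/mol, is higher than that for the trifluoromethyl member, 17.9 kcal/mol.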